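What can be trusted before any number? Only the drawing, so the drawing comes first. In `CC(=O)OC[C:8]1([S@:7](C)=[O:10])CC[CH2:6]1` the carbon C8 belongs to a four-membered ring of carbons. It carries sulfur S7, which bears a methyl group and the oxygen O10, and it also carries a methylene group that leads on to an acetate ester. Next to C8 in the ring stands C6 with its hydrogen H6. The same molecule, labelled for the other route, is `CC(=O)O[CH2:2][C:8]1([S@:7](C)=[O:10])CCC1`, and here the methylene carbon next to C8 is called C2, with its hydrogen H2 and the ester oxygen on it.

What has to change? Sulfur must leave C8, and O10 must take a hydrogen from a neighbour of C8. The fork lies in the choice of neighbour.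

Path 2 is drawn as `CC(=O)OC[C:8]1([S@:7](C)=[O:10])CC[CH2:6]1>>CC(=O)OC[C:8]1=[CH:6]CC1.C[S:7][OH:10]`. On this route H6-O10 forms, H6-C6 breaks, C8-S7 breaks, S7-O10 drops from a double to a single bond and C6-C8 gains double-bond character. Its alkene is `CC(=O)OCC1=CCC1`, with the double bond inside the four-membered ring. Path 1 is drawn as `CC(=O)O[CH2:2][C:8]1([S@:7](C)=[O:10])CCC1>>CC(=O)O[CH:2]=[C:8]1CCC1.C[S:7][OH:10]`. Here H2-O10 forms, H2-C2 breaks, C8-S7 breaks, S7-O10 drops from a double to a single bond and C2-C8 gains double-bond character. Its alkene is `CC(=O)OC=C1CCC1`, with the double bond running out of the ring to the carbon that bears the ester oxygen. Each route also releases `CSO`.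

What would one expect from these structures alone? The forecaster reasoned that the ester oxygen on C2 would make H2 more acidic than a ring hydrogen. It reasoned that the new C2-C8 double bond would feel conjugation with that oxygen. Path 2 should have no such help. The forecaster thought that a double bond inside the four-membered ring would carry an extra angle cost that would already show at the transition state. The forecaster expected that path 1 would have the lower barrier, and it guessed a definite size for the gap.

Unless the sentence names something else, read every energy as electronic energy at ωB97M-V/def2-TZVP on geometries from B3LYP-D3(BJ)/def2-SVP in the gas phase and every barrier as measured from the reactant at its lowest located minimum. The blind forecast that path 1 would have the lower barrier does not hold: the barrier in electronic energy above the reactant at its lowest located minimum at ωB97M-V/def2-TZVP//B3LYP-D3(BJ)/def2-SVP in the gas phase on path 1, 42.4 kcal/mol, is higher than that on path 2, 39.2 kcal/mol. As for the size of the gap, the blind forecast of 3.0 kcal/mol for the gap by which path 1 would lie below the other, both barriers taken in electronic energy above the reactant at its lowest located minimum at ωB97M-V/def2-TZVP//B3LYP-D3(BJ)/def2-SVP in the gas phase, came out 6.2 kcal/mol too large.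

The next thing to pin down is the gap itself. In the calculation, the barrier in electronic energy above the reactant at its lowest located minimum at ωB97M-V/def2-TZVP//B3LYP-D3(BJ)/def2-SVP in the gas phase of path 1 lies 3.2 kcal/mol above that of path 2, and path 2 is favoured over path 1, of the paths computed. A second reading of the two barriers comes from the method that supplied the geometries: the barrier in electronic energy above the reactant at its lowest located minimum at B3LYP-D3(BJ)/def2-SVP in the gas phase on path 1, 30.7 kcal/mol, is higher than that on path 2, 26.9 kcal/mol. A sceptic also asks about the far ends of the two routes, the separated products. The reaction energy in electronic energy between the separate, relaxed molecules of the two sides at ωB97M-V/def2-TZVP//B3LYP-D3(BJ)/def2-SVP in the gas phase on path 1, 23.1 kcal/mol, is lower than that on path 2, 25.4 kcal/mol.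

What do the two saddle points look like? By bond order is meant the Wiberg bond order in the IAO basis, by charge the IAO charge, at B3LYP-D3(BJ)/def2-SVP. On their position along the paths, the transition state is central in both paths. The optimised saddle point of path 2 has 1.25 Å for H6-O10 and 1.35 Å for H6-C6 and 2.44 Å for C8-S7 at the transition state of path 2. At the transition state of path 2, H6-C6 and H6-O10 are about equally far along. The one of path 1 has 1.26 Å for H2-O10 and 1.34 Å for H2-C2 and 2.54 Å for C8-S7 at the transition state of path 1. H2-O10 and H2-C2 are about equally far along at the transition state of path 1.

Where does the charge sit? At the carbon that gives up its hydrogen, the calculation has -0.29 e on C6 at the transition state of path 2 and -0.10 e on C2 at the transition state of path 1. What about the atoms common to both routes, S7 and O10? The charge on S7 at the transition state of path 2, 0.60 e, is more positive than that at the transition state of path 1, 0.57 e, and the charge on O10 at the transition state of path 2, -0.69 e, and that at the transition state of path 1, -0.69 e, are about the same. At the carbon that loses sulfur, the charge on C8 at the transition state of path 2, 0.02 e, is more negative than that at the transition state of path 1, 0.05 e.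

One bond remains to be compared, the one to sulfur: C8-S7 at the transition state of path 2, 2.44 Å, is shorter than that bond at the transition state of path 1, 2.54 Å. Does the C8-S7 distance at the transition state go along with the barrier in this pair?

In this pair the lower barrier in electronic energy above the reactant at its lowest located minimum at ωB97M-V/def2-TZVP//B3LYP-D3(BJ)/def2-SVP in the gas phase goes with the shorter C8-S7 distance at the transition state.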